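`O=C(O)C[C@H:1]([C@@H]1CNc2ccccc2C1)[CH:7]1[CH2:2][CH2:5][N:6]([C:9](CCCc2ccc3c(n2)NCCC3)=[O:8])[CH2:4][CH2:3]1` Read from the carboxylic acid end, the drawing passes through a methylene group to C1, a methine carbon that also bears a tetrahydroquinoline ring and is bonded to C7. C7 is a member of a piperidine ring, which runs from it through C2, C5, N6, C4 and C3 back to C7. N6 carries the acyl carbon C9, which bears O8 as its carbonyl oxygen, and a methylene chain leads on from C9 to a tetrahydronaphthyridine at the far end of the drawing. The moving part is this ring itself, C2-C5-N6-C4-C3-C7, with C1 and C9 as its outward attachments. What happens here is a piperidine ring leaving its chair. N6 and C7 face each other across the ring, the acyl group on the one and C1 on the other. The energies and structures were taken from a neural network potential named OrbMol v2.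

The forecaster began at N6, reasoning that its lone pair, shared with the carbonyl C9-O8, held that nitrogen almost flat and softened the ring at that end, making the torsions around it cheaper to distort than in a plain cyclohexane. From this the forecaster judged that the barrier ought to sit somewhat under the usual carbocyclic value. The forecaster then argued that the starting chair was not the best one, for C1, a branched carbon carrying the acid arm and the tetrahydroquinoline, sat axial on C7 and pressed against axial hydrogens of the ring. That strain, the forecaster reasoned, lifted the starting point, and a swing of C1 toward a pseudo-equatorial place as C7 moved off the chair would shed most of these contacts and pull down both the barrier and the end state relative to the start. The amide was taken to remain planar and conjugated throughout, with the side chains following passively apart from some turning about C7-C1, and a contact from the acid to the carbonyl was dismissed as hard to form across the ring. The forecaster finally set the ordinary penalty of a twist-boat against the axial strain recovered, which pointed to a modestly uphill product and a barrier some way under the carbocyclic figure.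

The calculation takes the ring through a single step. The two minima are a chair and a boat-like form. The potential stands in for ωB97M-V/def2-TZVPD. The chair is the one in which C1 on C7 is axial. A chair with an axial group need not be the lower of the ring's two chairs. The measure is gas-phase electronic energy, from the starting minimum. The calculation locates a saddle point 13.8 kcal/mol above the start. One initial conformer underlies the barrier. The second minimum sits 4.8 kcal/mol above the first. The profile also gives 9.0 kcal/mol for the reverse step. The acyl end of the ring can be followed along the same path. In the chair the sum of the three bond angles at N6 is about 355°, at the saddle point 356°, in the boat-like form about 360°. The departure from flat about N6-C9 measures about 20° in the transition state. The opposite chair lies beyond this step and was not computed. On the barrier the forecaster gave 8.0 kcal/mol, which is 5.8 kcal/mol too low. The guess for the end minus the start, 2.5 kcal/mol, lay 2.3 kcal/mol too low.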